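I start with what the forecaster could see. It had the two drawn structures, the list of bonds that change, the method and the medium. It had no energy, no length, no bond order. I put myself in the same seat and read the drawing.

The reactant is `C[C@H:2]1C[C@H:7]2[O:1][C@@H:8]12`. A four-membered carbon ring shares one edge with a three-membered ring that holds the oxygen. The shared edge is C7-C8. O1 bridges these two carbons. C2 bears the methyl group and is joined to C8. One methylene carbon links C2 to C7 on the other side.

The product is `C[C@H:2]1C[C@H:7]1[O+:1]=[CH-:8]`. C8 is now bonded to O1 alone among the heavy atoms. C2, C7 and the methylene carbon make a three-membered carbon ring. O1 is still attached to C7.

I work out what has to happen. C2-C8 breaks. C7-C8 breaks. C2-C7 forms across the old four-membered ring. C8 leaves the carbon skeleton and stays on the oxygen. That is a ring contraction with one carbon pushed out.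

Now the forecaster's reasoning. The forecaster pictured the step as one motion in which C8 departs as a divalent carbon held by the oxygen. It reasoned that the product would be high in energy with such a carbon in it. The saddle point should then come only after a good deal of bond reorganisation. The forecaster also thought that the oxygen lone pair would line up with the new orbital on C8 only toward the end. From these two points it expected a late transition state.

On the lengths, the forecaster argued that the methyl-bearing C2 would be the better stabilised centre. It expected C2-C8 to stretch furthest and to be clearly broken at the saddle point. It expected C2-C7 to be on its way to a bond by then, yet still long.

On the height, the forecaster thought that opening the fused rings would help the barrier. It reasoned that the divalent carbon would work against that help. It guessed a value between these two pulls.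

That is the forecast. I turn to the calculation and go through it item by item.

Geometry comes up front. I begin with the new bond across the ring. The optimised saddle point has C2-C7 at 1.69 Å at the transition state, against C2-C7 at 1.50 Å at the product end of the path. The blind forecast of 1.95 Å for C2-C7 at the transition state came out 0.26 Å too long.

Next the bond from the methyl-bearing carbon to the departing carbon. It starts with C2-C8 at 1.54 Å at the reactant end of the path, and the saddle point shows C2-C8 at 2.30 Å at the transition state. For this distance, the forecast of 2.15 Å for C2-C8 came out 0.15 Å too short, which counts as a hit.

The old shared edge is the third one. I find C7-C8 at 1.47 Å at the reactant end of the path and then C7-C8 at 1.85 Å at the transition state.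

Lengths tell me where the atoms are. I also want to know how much bonding is left. A word on terms: by bond order is meant the Wiberg bond order in the IAO basis, by charge the IAO charge, at B3LYP-D3(BJ)/def2-SVP. The saddle point carries a C2-C7 bond order of 0.64 at the transition state, a C2-C8 bond order of 0.23 and a C7-C8 bond order of 0.38. The oxygen link to the departing carbon has an O1-C8 bond order of 1.00.

How far along is the whole rearrangement? Computed as a mean, on average the three forming and breaking bonds stand at 70% of their change in bond order. As to the place of the saddle point on the path, the blind forecast that the transition state would be late holds: this is a late transition state.

What does the path look like between the ends? In the calculation, the path has a single stage.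

Only the energies remain. The convention is needed now: barriers are counted from the minimum at the reactant end of the path; unless something else is named they are given in electronic energy, in the gas phase, at ωB97M-V/def2-TZVP//B3LYP-D3(BJ)/def2-SVP. I take the two ends, and the step comes with a reaction energy of 48.3 kcal/mol in electronic energy between the minima at the two ends of the path at ωB97M-V/def2-TZVP//B3LYP-D3(BJ)/def2-SVP in the gas phase. Then the climb itself, which comes out as an 80.1 kcal/mol barrier in electronic energy above the minimum at the reactant end of the path at ωB97M-V/def2-TZVP//B3LYP-D3(BJ)/def2-SVP in the gas phase. The blind forecast of 42.0 kcal/mol for the barrier in electronic energy above the minimum at the reactant end of the path at ωB97M-V/def2-TZVP//B3LYP-D3(BJ)/def2-SVP in the gas phase came out 38.1 kcal/mol too low.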